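I start at the reactant end of the path, where every bond stands as drawn. The step on the page is `CCOC(=O)c1ccc[c:5]([O:6][C:3](C)=[S:7])c1>>CCOC(=O)c1ccc[c:5]([S:7][C:3](C)=[O:6])c1`. The step drawn here, read from left to right, is a 1,3 shift of an aryl group from oxygen to sulfur in O-aryl thiono compounds.

I read the left side atom by atom. Ring carbon C5 carries O6. O6 is joined to C3. C3 carries a methyl group and a double bond to S7. The ethyl ester group sits on the same benzene ring, meta to C5, and it is drawn alike on both sides. That is the left side done.

Now the right side. C5 carries S7. S7 is joined to C3. C3 keeps its methyl group and has a double bond to O6. I write down the change, one bond at a time. C5-S7 forms. C5-O6 breaks. O6-C3 rises to a double bond. C3-S7 drops to a single bond. O6 and S7 are both on C3 on each side, so the aryl group is what moves. The ring, the methyl group and the ester group carry over as drawn. I am sure of that much from the structures alone.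

What stays open is the energy along this path and the place of its top. Terms next: here the level is B3LYP-D3(BJ)/def2-SVP in the gas phase, energies are told in electronic energy and a barrier is measured from the minimum at the reactant end of the path, save where something else is named. Likewise, bond orders are Wiberg bond orders in the IAO basis.

Now I walk the path from the reactant end. I watch C5, O6 and S7. 2% of the way along the stretch of the path in which the bonds change, the electronic energy at B3LYP-D3(BJ)/def2-SVP in the gas phase lies 16.1 kcal/mol above the minimum at the reactant end of the path; C5-S7 measures 2.59 Å (bond order 0.06), C5-O6 measures 1.46 Å (0.90).

Where does the transition state lie? The transition state comes at 49% of the stretch of the path in which the bonds change.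

What do C5-S7 and C5-O6 look like there? 49% of the way along the stretch of the path in which the bonds change, the electronic energy at B3LYP-D3(BJ)/def2-SVP in the gas phase lies 41.6 kcal/mol above the minimum at the reactant end of the path; C5-S7 measures 2.29 Å (bond order 0.54), C5-O6 measures 1.86 Å (0.43).

How high is the barrier? The calculation gives a barrier of 41.6 kcal/mol in electronic energy above the minimum at the reactant end of the path at B3LYP-D3(BJ)/def2-SVP in the gas phase. Beside it stands a barrier of 43.7 kcal/mol in electronic energy above the minimum at the reactant end of the path at ωB97M-V/def2-TZVP//B3LYP-D3(BJ)/def2-SVP in the gas phase.

Is the transition state early, central or late? Early or late is judged here by the bond orders: on average the two forming and breaking bonds have come 53% of their way at the transition state (early under 40%, late over 60%), which makes it central; the place on the way, in per cent of the stretch, is a second measure. The path has a single stage.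

I move on along the path and keep C5-S7 and C5-O6 in view. 99% of the way along the stretch of the path in which the bonds change, the electronic energy at B3LYP-D3(BJ)/def2-SVP in the gas phase lies 12.8 kcal/mol above the minimum at the reactant end of the path; C5-S7 measures 1.97 Å (bond order 0.95), C5-O6 measures 2.29 Å (0.03). From the point at 99% of that stretch the energy has 23.8 kcal/mol yet to fall to the minimum at the product end of the path. The calculation gives a reaction energy that comes to -11.0 kcal/mol in electronic energy between the minima at the two ends of the path at B3LYP-D3(BJ)/def2-SVP in the gas phase.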